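`C#[C:6][N+:2]([O-:3])=[C:5](C)C`

Note to self, read the drawing first. The reacting nitrogen N2 carries a formal positive charge and has three neighbours: C6, one carbon of a terminal alkyne; O3, which holds the formal negative charge; and C5, joined to it by a double bond. C5 bears two methyl groups, and C6 is triply bonded to the terminal alkyne carbon, which carries a hydrogen. The step as drawn: `C#[C:6][N+:2]([O-:3])=[C:5](C)C>>C#[C:6][O:3][N:2]=[C:5](C)C`. The class of this step gathers steps that start from one molecule, drawn from a public data set and recomputed alike, in each of which, as here, a carbon-oxygen bond forms and a carbon-nitrogen bond breaks. Of a structure only the changing bonds, and which of them have an atom in common, decide on membership; 10 non-hydrogen atoms is the largest member's size.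

One molecule goes in and one comes out, both open chains, with no ring in either drawing. C6 is the atom that changes partner: it starts on N2 and ends up on O3. In bond terms, O3-C6 forms and N2-C6 breaks. O3 starts out with a single neighbour, N2, and C6 is the neighbour it takes on. What is new in the product `C#[C:6][O:3][N:2]=[C:5](C)C`: the alkyne hangs on O3, which now bridges C6 and N2, N2 has two neighbours, O3 and C5, and the formal charges are gone.

Gas phase, electronic energies, barriers from the minimum at the reactant end of the path; the geometries come from B3LYP-D3(BJ)/def2-SVP. 49.4 kcal/mol at B3LYP-D3(BJ)/def2-SVP, 47.0 kcal/mol at ωB97M-V/def2-TZVP: this step's barrier moves by -2.4 kcal/mol between the two. The 145 steps of its class computed alike show +0.6 kcal/mol in the median for that change, eight of ten between -2.4 kcal/mol and +2.8 kcal/mol: this step lies at the lower edge of that span. Here the allowance outweighs the class's median move, +0.6 kcal/mol; the barrier at ωB97M-V/def2-TZVP of a next step computed alike is estimated by its barrier at B3LYP-D3(BJ)/def2-SVP with the class's median added, give or take 3.0 kcal/mol: the sum lay that near in eight of ten or more of the steps counted. Taken as it is, this step's barrier at B3LYP-D3(BJ)/def2-SVP misses the one at ωB97M-V/def2-TZVP by 2.4 kcal/mol; with the median added it reads 50.0 kcal/mol and misses by 3.0 kcal/mol: within the allowance; here the barrier at B3LYP-D3(BJ)/def2-SVP taken as it is lies nearer than the sum. This step is itself among the 145 steps counted.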